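`CO[C@:9]12[CH:11]=[CH:6][C@H:3]([O:5][C:1]1=O)[CH:2]=[C:10]2C(F)(F)F>>CO[c:9]1[cH:11][cH:6][cH:3][cH:2][c:10]1C(F)(F)F.O=[C:1]=[O:5]`

`CO[C@@:9]12[CH:11]=[CH:6][C@@H:3]([O:5][C:1]1=O)[CH:2]=[C:10]2C>>CO[c:9]1[cH:11][cH:6][cH:3][cH:2][c:10]1C.O=[C:1]=[O:5]`

Each of the two reactions drawn here, read from left to right, is a retro-Diels-Alder loss of carbon dioxide from the bicyclic adduct of a 2-pyrone and an alkyne.

Apart from their skeletons being drawn as mirror images, an arbitrary choice since both enantiomers of each react alike, the single change between the two structures is the group on C10: the trifluoromethyl member carries a trifluoromethyl group there, the methyl member a methyl group. The skeleton around that group is common to both. Each reactant is a bicyclic molecule of eight ring atoms, with C9 and C3 as its bridgeheads. C9 bears a methoxy group and C3 a hydrogen. Three bridges of two atoms each join the bridgeheads: the double bond between C11 and C6, the double bond between C10 and C2, and a lactone unit made of C1 and O5. In that unit C1 carries the carbonyl oxygen and is bonded to C9, and O5 is bonded to C3.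

In both members two bonds break, C9-C1 and C3-O5, and no bond forms. Each of these bonds runs from a bridgehead into the lactone bridge. The varied group stands on neither end of them: C10 is bonded directly to C9, so the group sits next to an atom that loses a bond, and C3 lies two bonds from C10, through C2.

C1 and O5 leave with the carbonyl oxygen as carbon dioxide. The six carbons C9, C11, C6, C3, C2 and C10 remain as a benzene ring, with the methoxy group on C9 and the varied group on the neighbouring C10.

One set of geometries, from B3LYP-D3(BJ)/def2-SVP, serves both levels; the kind of energy and the medium stay the same throughout: electronic energy, in the gas phase; for either member a barrier is the height above the reactant at its lowest located minimum; no lower barrier is named where the two lie within 1.0 kcal/mol.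

The trifluoromethyl member comes to a barrier of 12.8 kcal/mol at B3LYP-D3(BJ)/def2-SVP, the methyl member to one of 11.8 kcal/mol; with 1.0 kcal/mol between the two, the barriers are too close to call.

At ωB97M-V/def2-TZVP, the trifluoromethyl member has a barrier of 17.9 kcal/mol and the methyl member one of 16.6 kcal/mol: the two lie 1.3 kcal/mol apart, and the methyl member has the lower barrier.

From B3LYP-D3(BJ)/def2-SVP to ωB97M-V/def2-TZVP the trifluoromethyl member's barrier moves by +5.1 kcal/mol and the methyl member's by +4.8 kcal/mol; the methyl member's barrier less the trifluoromethyl member's makes a gap of -1.0 kcal/mol before the change and of -1.3 kcal/mol after, a move of 0.3 kcal/mol.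

Among 329 counted pairs that 247 reactions of the class form, the median size of a barrier's move is 4.9 kcal/mol, that of a gap's move 0.2 kcal/mol; 0.4 kcal/mol or less is the move of eight gaps in ten; 129 of the pairs have a gap that is called at B3LYP-D3(BJ)/def2-SVP: at ωB97M-V/def2-TZVP the order is kept in 118 of these, turned round in none and too close to call in 11; this pair is one of those counted.

As for a further pair of this class, what the gap is at B3LYP-D3(BJ)/def2-SVP serves as the estimate at ωB97M-V/def2-TZVP, and eight of ten stay within 0.4 kcal/mol of that; the barriers themselves move at least twice as far: 4.9 kcal/mol in the median against 0.2 kcal/mol; the 0.4 kcal/mol comes from the spread of the gaps' moves and says nothing of the error of either level.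

Worked on this pair: a move of 0.3 kcal/mol, within the allowance of 0.4 kcal/mol; at B3LYP-D3(BJ)/def2-SVP the two are too close to call; at ωB97M-V/def2-TZVP the methyl member has the lower barrier.

How often such an estimate holds was counted on some computed cases of the class; for further cases it may hold less often.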